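`C[N+:6]([B-:9](F)(F)[CH2:3][C:5](c1cccnc1)=[CH2:8])=[CH2:4]>>C[N:6]([B:9](F)F)[CH2:4][CH2:8][C:5](c1cccnc1)=[CH2:3]`

`C[N+:6]([B-:9](F)(F)[CH2:3][C:5](c1ccco1)=[CH2:8])=[CH2:4]>>C[N:6]([B:9](F)F)[CH2:4][CH2:8][C:5](c1ccco1)=[CH2:3]`

As drawn, from left to right, either reaction is a transfer of the allyl group from boron to the imine carbon within the adduct of an allylborane with an imine, over a ring of six, giving an aminoborane.

The 3-pyridyl member and the 2-furyl member differ at one place: the ring carried by C5. Everything else in the two starting molecules is the same. B9 bears two fluorines and is bonded to N6 and to C3, with a formal negative charge on boron. N6 bears a methyl group, carries the formal positive charge and is double-bonded to the methylene carbon C4. C3 is bonded to C5, and C5 is double-bonded to the methylene end C8.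

In both reactions C8-C4 forms and C3-B9 breaks. In the same step C5-C3 rises to a double bond, C8-C5 drops to a single bond and N6-C4 drops to a single bond.

The varied group stands on C5. C5 has no part in the new bond or the broken one, but it is bonded to both C3 and C8, the carbons where these two changes happen. In the 3-pyridyl member the group is a six-membered ring of five carbons and one nitrogen, attached at a carbon with one further ring carbon between it and the nitrogen. In the 2-furyl member it is a five-membered ring of four carbons and one oxygen, attached at a carbon bonded directly to the oxygen.

Each product is an aminoborane without formal charges: N6 bears the methyl group, B9 with its two fluorines, and C4. A chain runs from C4 through C8 to C5, and C5 is double-bonded to the methylene carbon C3.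

One set of geometries, from B3LYP-D3(BJ)/def2-SVP, serves both levels; all barriers here are electronic energies in the gas phase; no lower barrier is named where the two lie within 1.0 kcal/mol; either member's barrier starts from the reactant at its lowest located minimum.

At B3LYP-D3(BJ)/def2-SVP the barrier is 4.2 kcal/mol for the 3-pyridyl member and 3.3 kcal/mol for the 2-furyl member; the gap, 0.9 kcal/mol, is too close to call.

The 3-pyridyl member's barrier stands at 5.7 kcal/mol and the 2-furyl member's at 4.6 kcal/mol at B3LYP-D3(BJ)/def2-TZVP, a gap of 1.1 kcal/mol with the 2-furyl member as the lower.

From B3LYP-D3(BJ)/def2-SVP to B3LYP-D3(BJ)/def2-TZVP the 3-pyridyl member's barrier moves by +1.5 kcal/mol and the 2-furyl member's by +1.3 kcal/mol; the gap, the 2-furyl member's barrier less the 3-pyridyl member's, goes from -0.9 kcal/mol to -1.1 kcal/mol: a move of 0.2 kcal/mol.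

With 182 pairs of 134 reactions of this class counted, the same change of level moves a barrier by 1.4 kcal/mol in the median and a pair's gap by 0.2 kcal/mol, sizes without sign; eight of ten gaps move by 0.5 kcal/mol or less; of the 117 pairs whose gap is called at B3LYP-D3(BJ)/def2-SVP, the order at B3LYP-D3(BJ)/def2-TZVP is the same in 109, the reverse in none and too close to call in 8; this pair is among those counted.

Where a further pair of the class comes in, the gap at B3LYP-D3(BJ)/def2-TZVP is usually found within 0.5 kcal/mol of the gap at B3LYP-D3(BJ)/def2-SVP; the barriers themselves move at least twice as far: 1.4 kcal/mol in the median against 0.2 kcal/mol; none of these numbers says how accurate either level is.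

For this pair the gap's move is 0.2 kcal/mol: within the 0.5 kcal/mol that covers eight cases of ten; at B3LYP-D3(BJ)/def2-SVP the two are too close to call; at B3LYP-D3(BJ)/def2-TZVP the 2-furyl member has the lower barrier.

How often such an estimate holds was counted on some computed cases of the class; for further cases it may hold less often.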